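`[CH:9]#[N+:4][NH-:7].Fc1cc(F)cc([C:3]#[CH:2])c1>>Fc1cc(F)cc(-[c:3]2[cH:9][n:4][nH:7][cH:2]2)c1`

`[CH:9]#[N+:4][NH-:7].c1coc([C:3]#[CH:2])c1>>c1coc(-[c:3]2[cH:9][n:4][nH:7][cH:2]2)c1`

Read from left to right, both reactions drawn here are of one class: each is a 1,3-dipolar cycloaddition of a nitrile imine to an alkyne.

The nitrile imine is the same in both reactions: a chain of C9, N4 and N7, with a hydrogen on C9 and one on N7, a triple bond from C9 to N4, a formal plus charge on N4 and a formal minus charge on N7. The alkyne end is the same too: C2 carries a hydrogen and is triple-bonded to C3. Two new bonds form in each reaction, C9-C3 and N7-C2, and no bond breaks as drawn. The triple bonds C9-N4 and C3-C2 end up as double bonds of the new ring in the drawing. The one group that differs stands on C3, an atom that gains a bond. In the 3,5-difluorophenyl member that group is a benzene ring, joined to C3 through one ring carbon, with a fluorine on each of the two positions meta to that carbon. In the 2-furyl member it is a furan ring, five atoms with one oxygen, joined to C3 through the carbon next to that oxygen. Each product is a pyrazole ring, its five atoms running C3, C9, N4, N7, C2, with a hydrogen on N7 and the varied group on C3.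

The numbers compared are electronic energies in the gas phase; which barrier is the lower is said only for gaps over 1.0 kcal/mol; no structure is optimised anew for either level: the geometries are those of B3LYP-D3(BJ)/def2-SVP; the zero of both barriers is the separated molecules.

The 3,5-difluorophenyl member comes to a barrier of 6.5 kcal/mol at B3LYP-D3(BJ)/def2-SVP, the 2-furyl member to one of 4.8 kcal/mol: the two lie 1.7 kcal/mol apart, and the 2-furyl member has the lower barrier.

The barriers at B3LYP-D3(BJ)/def2-TZVP are 8.5 kcal/mol for the 3,5-difluorophenyl member and 7.2 kcal/mol for the 2-furyl member; the 2-furyl member's is the lower by 1.3 kcal/mol.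

The 3,5-difluorophenyl member's barrier moves by +2.0 kcal/mol from B3LYP-D3(BJ)/def2-SVP to B3LYP-D3(BJ)/def2-TZVP, the 2-furyl member's by +2.4 kcal/mol; the gap, the 2-furyl member's barrier less the 3,5-difluorophenyl member's, goes from -1.7 kcal/mol to -1.3 kcal/mol: a move of 0.4 kcal/mol.

With 83 pairs of 97 reactions of this class counted, 2.2 kcal/mol is the median size of a barrier's move and 0.3 kcal/mol that of a gap's; eight of ten gaps move by 0.5 kcal/mol or less; where the gap is called at B3LYP-D3(BJ)/def2-SVP, in 36 pairs, the order holds at B3LYP-D3(BJ)/def2-TZVP in 29, turns in none and is too close to call in 7; the class's count takes in this pair too.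

Where a further pair of the class comes in, the gap at B3LYP-D3(BJ)/def2-SVP stands for the gap at B3LYP-D3(BJ)/def2-TZVP, give or take 0.5 kcal/mol in eight cases of ten; against a gap's 0.3 kcal/mol, a barrier's own median move is 2.2 kcal/mol: twice as much or more; how true either level is lies outside these numbers.

This pair's own move of the gap, 0.4 kcal/mol, lies within the 0.5 kcal/mol that covers eight cases of ten; the pair's order holds: the 2-furyl member has the lower barrier at B3LYP-D3(BJ)/def2-SVP and at B3LYP-D3(BJ)/def2-TZVP.

How often such an estimate holds was counted on some computed cases of the class; for further cases it may hold less often.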